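One bond is made and one is broken in `C[Si](C)(C)C[C:8](/[CH:3]=[CH:5]\[O:6][C:1](C)=O)=[O:7]>>C[Si](C)(C)C/[C:8](=[CH:3]/[CH:5]=[O:6])[O:7][C:1](C)=O`: O7-C1 forms, and O6-C1 breaks.

As drawn, from left to right, this step is a 1,5-shift of an acyl group between the two oxygens of an enol ester of a 1,3-dicarbonyl compound.

The reactant `C[C:1](=O)[O:6]/[CH:5]=[CH:3]\[C:8](=[O:7])C[Si](C)(C)C` can be read as a chain of atoms. C1 is the carbonyl carbon of an acetyl group. It carries a methyl group and a doubly bonded oxygen of its own, and its remaining bond runs to O6. O6 is joined to C5, a carbon bearing one hydrogen, and C5 is doubly bonded to C3, which also bears one hydrogen. C3 is singly bonded to C8, the ketone carbon, and O7 is the carbonyl oxygen of that ketone. The remaining substituent on C8 is a methylene group, and this methylene group carries a trimethylsilyl group. The path between the two oxygens thus runs O6, C5, C3, C8, O7, with the acetyl group on the O6 end and nothing on O7. As drawn, O6 and C8 stand cis on the double bond between C3 and C5.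

The product `C[C:1](=O)[O:7]/[C:8](=[CH:3]\[CH:5]=[O:6])C[Si](C)(C)C` is an isomer of the reactant, built from the same chain. Here the acetyl group sits on O7, which is now singly bonded to both C8 and C1. C8 bears O7, the methylene group with its trimethylsilyl group, and a double bond to C3. C5 has become an aldehyde carbon: it keeps its hydrogen, is singly bonded to C3, and is doubly bonded to O6, which now carries nothing else. As drawn, O7 and C5 stand cis on the double bond between C8 and C3.

Four further bonds of the chain change their order between these two structures. C8-C3 rises to a double bond, and C5-O6 rises to a double bond. O7-C8 drops to a single bond, and C3-C5 drops to a single bond. The methyl group and the carbonyl oxygen stay on C1 throughout the step, and the hydrogens stay on C3 and C5. The methylene group stays on C8, and the silicon stays on the methylene group, one atom away from C8.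

Energies are electronic, at B3LYP-D3(BJ)/def2-SVP in the gas phase, counted from the minimum at the reactant end of the path; how far a bond has come means the share made of its change in Wiberg bond order between the path's two ends.

The step has a barrier of 12.6 kcal/mol and a reaction energy of +1.0 kcal/mol.

The saddle point has O7-C1 at 1.71 Å (bond order 0.50) and O6-C1 at 1.72 Å (bond order 0.49).

50%: so far, on the mean, the two forming and breaking bonds have come at the saddle point; over 73 steps of the class, computed alike, the median is 50%, and the middle eight tenths run from 49% to 51%: this step lies at that median.

Of these steps the half with a reaction energy of +0.3 kcal/mol or under has its saddle points at a median of 50%, the other half at 51%: within a point of each other: in this class the two halves do not part; this step is of the half with the higher reaction energies.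

Three classes, computed alike and ordered by their median reaction energies, each with that median and, behind it, the median of how far the bonds have come at its saddle points: 46 steps of the kind a 1,3-dipolar cycloaddition of a nitrile ylide to an alkyne: -91.5 kcal/mol, 16%; 68 steps of the kind a [2+2] cycloaddition of two ketenes to a cyclobutane-1,3-dione: -27.8 kcal/mol, 39%; this step's own class, 73 steps: +0.3 kcal/mol, 50%.

A next step of this step's class has one point to allow for around the class's median: eight of ten or more of its steps keep within that.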